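Question: in the shift of a cyano group that turns `C/[N:1]=[C:5](\N)[C@:8](C)(N)[C:4]#N` into `C[N:1]([C:4]#N)/[C:5](N)=[C:8](\C)N`, how high is the barrier, how long are the two changing bonds at the saddle point, and where does the transition state lie between the two sides?

The forecaster could see the two drawn structures, the list of bonds that change, the level and the medium. It could see no energy, no distance and no bond order from the calculation.

What the structures show is this. In the reactant the cyano carbon C4 is bonded to C8, a carbon that also carries a methyl group and an amino group. C8 is bonded to C5, and C5 carries an amino group and a double bond to N1, which bears a methyl group. In the product C4 is bonded to N1. Between the two pictures N1-C4 forms and C8-C4 breaks. C8-C5 rises to a double bond, and C5-N1 drops to a single bond. The reacting atoms N1, C5, C8 and C4 make up a ring of four atoms at the transition state.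

The forecaster pictured the cyano carbon bridging its old and its new partner in one transition state. It reasoned that the amino group on the carbon being left would stabilise positive character arising there. It thought the cyano group could carry negative charge as it migrates, and it thought the lone pair on the imine nitrogen should receive the migrating carbon. The forecaster expected the product to lie below the reactant, so it expected a central transition state. Against this help, the forecaster argued that a four-membered bridging arrangement should be costly and that breaking a carbon-carbon bond at a quaternary centre should cost real energy, and from this balance it guessed its barrier. With both partial bonds to the migrating carbon present at once, it expected the breaking bond to be somewhat longer than the forming one.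

Now the calculation, geometry first. At the saddle point the calculation gives N1-C4 at 1.46 Å and C8-C4 at 1.96 Å at the transition state. A word on the quantities that come next: the charges are IAO charges and the bond orders are of Wiberg's kind, in the IAO basis, at B3LYP-D3(BJ)/def2-SVP on the data set's geometries. The calculation gives a bond order of 0.90 for N1-C4 at the transition state and a bond order of 0.44 for C8-C4. For the two other bonds of the ring it gives a bond order of 1.10 for C8-C5 and a bond order of 1.33 for C5-N1. On how far each has come: N1-C4 has made 83% of its change in bond order, and C8-C4 has made 57% of its change in bond order. On the two compared: N1-C4 is further along than C8-C4 at the transition state. As an average, the two forming and breaking bonds have made 70% of their change in bond order on average at the transition state.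

The energies need their convention: unless something else is named, an energy here is an electronic energy at B3LYP-D3/TZVP in the gas phase, and a barrier is counted from the reactant as the data set optimised it on its own. The saddle point and the energies, at B3LYP-D3/TZVP, come from the RGD1 data set, which assigned the saddle point to this reaction with a trained classifier and reports no path followed from it at a DFT level; ours, on the data set's geometries, are the bond orders and charges, at B3LYP-D3(BJ)/def2-SVP. The calculation gives a barrier of 54.4 kcal/mol in electronic energy at B3LYP-D3/TZVP in the gas phase (above the reactant as the data set optimised it on its own). For the two sides it gives a reaction energy of 10.1 kcal/mol in electronic energy at B3LYP-D3/TZVP in the gas phase (between the molecules of the two sides, each as the data set optimised it on its own). The guess that the product would lie below the reactant does not hold at this level: the calculation puts the product higher. For the way back it gives a 44.2 kcal/mol reverse barrier in electronic energy at B3LYP-D3/TZVP in the gas phase (above the product as the data set optimised it on its own).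

The verdicts come item by item. On the barrier: the blind forecast of 34.0 kcal/mol for the barrier in electronic energy at B3LYP-D3/TZVP in the gas phase (above the reactant as the data set optimised it on its own) came out 20.4 kcal/mol too low. On the forming bond: the blind forecast of 2.05 Å for N1-C4 at the transition state came out 0.59 Å too long. On the breaking bond: the forecast of 2.15 Å for C8-C4 came out 0.19 Å too long. On the position of the transition state: the blind forecast that the transition state would be central does not hold: this is a late transition state.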